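I start at the reactant end of the path, with the open chain `C=C(C)[CH-][N+]#CCC`. Now I write the step out with its labels: `CC[C:3]#[N+:7][CH-:8][C:9](C)=[CH2:5]>>CC[C:3]1=[N:7][CH:8]=[C:9](C)[CH2:5]1`. As drawn, from left to right, this step is a 1,5-electrocyclisation of a C-vinyl nitrile ylide.

I read the atoms in order. C3 carries the ethyl group and a triple bond to N7. N7 bears the formal plus charge. C8 bears the formal minus charge and one hydrogen. C9 carries the methyl group and a double bond to C5, the methylene end. So the chain runs C3, N7, C8, C9, C5, with C3 and C5 at its two ends.

Now the other side of the arrow. The drawn product has a five-membered ring. One bond forms to close it: C3-C5. I find no bond that breaks. C3-N7 drops to a double bond. C8-C9 rises to a double bond. C9-C5 drops to a single bond. C8-N7 is drawn single on both sides. The ethyl group stays on C3, and the methyl group stays on C9. C8 keeps its hydrogen, and C5 stays a methylene carbon. The formal charges on N7 and C8 are gone.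

That settles what the drawing tells me. The rest needs numbers. By bond order is meant the Wiberg bond order in the IAO basis. Here the level is B3LYP-D3(BJ)/def2-SVP in the gas phase, energies are told in electronic energy and a barrier is measured from the minimum at the reactant end of the path, save where something else is named.

I fix my eye on C3 and C5. How far apart do they stand near the start of the stretch? Once 3% of the stretch of the path in which the bonds change lies behind, the electronic energy at B3LYP-D3(BJ)/def2-SVP in the gas phase has come to 8.8 kcal/mol above the minimum at the reactant end of the path; C3-C5 measures 2.79 Å (bond order 0.14).

Next I want the saddle point. Where does the transition state lie? The transition state comes at 34% of the stretch of the path in which the bonds change. And C3-C5 at that place? Once 34% of the stretch of the path in which the bonds change lies behind, the electronic energy at B3LYP-D3(BJ)/def2-SVP in the gas phase has come to 12.6 kcal/mol above the minimum at the reactant end of the path; C3-C5 measures 2.44 Å (bond order 0.32).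

How high is the barrier? The climb comes out as a 12.6 kcal/mol barrier at B3LYP-D3(BJ)/def2-SVP in the gas phase, in electronic energy, above the minimum at the reactant end of the path. Beside it stands a 10.2 kcal/mol barrier at ωB97M-V/def2-TZVP//B3LYP-D3(BJ)/def2-SVP in the gas phase, in electronic energy, above the minimum at the reactant end of the path.

Is this transition state early or late? Early or late is judged here by the bond order: the forming bond has come 25% of its way at the transition state (early under 40%, late over 60%), which makes it early; the place on the way, in per cent of the stretch, is a second measure. Where along the stretch is C3-C5 half changed? C3-C5 is half changed at 52% of the stretch of the path in which the bonds change. The path has a single stage.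

I stay with C3-C5. How long is it near the close of the stretch? Once 96% of the stretch of the path in which the bonds change lies behind, the electronic energy at B3LYP-D3(BJ)/def2-SVP in the gas phase has come to 25.9 kcal/mol below the minimum at the reactant end of the path; C3-C5 measures 1.69 Å (bond order 0.94).

From the point at 96% of that stretch the energy has 15.4 kcal/mol yet to fall to the minimum at the product end of the path. The step carries a -41.3 kcal/mol reaction energy at B3LYP-D3(BJ)/def2-SVP in the gas phase, in electronic energy, between the minima at the two ends of the path. This step's reaction energy is better taken from ωB97M-V/def2-TZVP, which on the same geometries gives -49.7 kcal/mol.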